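For the step `C/[CH:6]=[CH:9]/[CH:4]=[CH:1]/CO.N#C[C:3]#[CH:2]>>C[C@@H:6]1[CH:9]=[CH:4][C@H:1](CO)[CH:2]=[C:3]1C#N`, which bonds change, and how does its barrier stand between two kinds of calculation?

As drawn, from left to right, this step is a Diels-Alder reaction with an alkyne as the dienophile.

Two bonds have to be made, C6-C3 and C1-C2, and none of the bonds between the reacting atoms has to break. The diene `C/[CH:6]=[CH:9]/[CH:4]=[CH:1]/CO` is an open chain of six carbons. C6 and C9 share one double bond, C4 and C1 share the other, and the single bond C9-C4 joins the two; both double bonds are drawn trans. C6 carries a methyl group and a hydrogen, C1 carries a hydroxymethyl group and a hydrogen, and C9 and C4 carry one hydrogen each. The alkyne `N#C[C:3]#[CH:2]` has its carbon-carbon triple bond at C3-C2, with the cyano group on C3 and a hydrogen on C2. Neither molecule carries a formal charge. The methyl-bearing end of the diene, C6, bonds to the cyano-bearing alkyne carbon, C3, and the hydroxymethyl-bearing end, C1, bonds to the hydrogen-bearing alkyne carbon, C2. C6-C9 drops to a single bond, C4-C1 drops to a single bond, C9-C4 rises to a double bond, and C3-C2 drops to a double bond. The cyano group and the hydroxyl oxygen stay as drawn. At the saddle point the reacting atoms form a ring of six atoms. The product `C[C@@H:6]1[CH:9]=[CH:4][C@H:1](CO)[CH:2]=[C:3]1C#N` has a new ring of six carbons: C6 now bears the methyl group and a hydrogen as a stereocentre, C1 bears the hydroxymethyl group and a hydrogen as a stereocentre, and C3 bears the cyano group.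

On geometries from B3LYP-D3(BJ)/def2-SVP throughout: electronic energies in the gas phase, with barriers from the separated molecules. 10.3 kcal/mol at B3LYP-D3(BJ)/def2-SVP, 13.7 kcal/mol at B3LYP-D3(BJ)/def2-TZVP: this step's barrier moves by +3.4 kcal/mol between the two. Among the 78 steps of its class computed alike the median move is +2.5 kcal/mol; between +1.6 kcal/mol and +3.1 kcal/mol lie eight of ten: this step lies over the upper end of that span. Add the class's median to a barrier at B3LYP-D3(BJ)/def2-SVP: in eight of ten or more of these steps the sum lay within 0.9 kcal/mol of the barrier at B3LYP-D3(BJ)/def2-TZVP; on a next step of the class allow for as much. Held against this step: the sum, 12.8 kcal/mol, lies 0.9 kcal/mol from the barrier at B3LYP-D3(BJ)/def2-TZVP, 13.7 kcal/mol: inside the allowance.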